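The bonds to be made and broken are read off `C12CC[C@@H]1[C@@]1(C)CC[C@@H]([CH2:6][C@@]1(CC=2)CO)O.c1cccc2c1C(=O)[N:4]([O:9])C2=O>>C1=C2[C@H](CC2)[C@@]2(C)CC[C@@H]([CH:6][C@@]2(C1)CO)O.c1cccc2c1C(=O)[N:4]([OH:9])C2=O`: H6-O9 forms and C6-H6 breaks. The drawing shows a hydrogen atom transfer to the phthalimide N-oxyl radical. Which groups stand on or next to the reacting atoms? In the substrate, C6 is a ring methylene carbon carrying H6 and one further hydrogen. One ring neighbour of C6 bears a hydroxyl group, and the other is a quaternary carbon bearing a hydroxymethyl group. In the phthalimide oxyl, O9 is bonded to N4, and N4 stands between two carbonyl groups of a ring fused to a benzene ring. In the products, C6 carries one hydrogen and the unpaired electron, while O9 bears the former H6 as a hydroxyl group on N4.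

How long are the two reacting bonds at the transition state? The optimised structure has 1.23 Å for H6-O9 and 1.32 Å for C6-H6 at the transition state. For comparison, the substrate has a C6-H6 distance of 1.09 Å at the reactant end of the path, and the hydroxyl group of the product has H6-O9 measuring 0.99 Å at the end of the path. N4-O9 is drawn as a single bond on both sides of the equation, which leaves open what its computed length does. Which values appear for this bond across the three structures? The phthalimide oxyl has N4-O9 of length 1.25 Å at the path's start, the saddle point has N4-O9 measuring 1.33 Å at the saddle, and the product has N4-O9 at 1.36 Å in the path's last minimum.

What is the barrier, and where does the step end? For the energies, gas-phase free energy (298 K and 1 atm, Grimme's treatment of low modes) is meant, measured from the complex of the two partners. The origin of both geometries and energies is a neural network potential named OrbMol v2. The potential aims to copy ωB97M-V with def2-TZVPD. A small network taught on like steps at the potential's target DFT level adjusted the electronic energies and left the geometries unchanged. The hydrogen transfer has an activation barrier of 21.1 kcal/mol. The step comes with an energy change of 5.5 kcal/mol from one end of the path to the other, with the products still together as one complex. One arrangement and conformer of the partners was followed, and a lower one is not ruled out. Not drawn is a hydrogen bond at the end, from the former H6 to a hydroxyl oxygen (two bonds from C6). A hydrogen bond that is not drawn joins a hydroxyl hydrogen that stays on its atom to a carbonyl oxygen (two bonds from N4) at all three points. Thermal terms come from the uncorrected potential.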